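Let us read the drawing before anything else. The reactant is `C[C:4]#[C:3][N:5](C)[C:9](C)=O`. N5 carries three things: a methyl group, the acetyl carbon C9 with its carbonyl oxygen and its own methyl group, and the alkyne carbon C3. C3 is triply bonded to C4, and C4 bears a methyl group. The product is `C[C:4](=[C:3]=[N:5]C)[C:9](C)=O`. There the acetyl group sits on C4, N5 keeps only its methyl group and C3, and C3 has a double bond on each side.

Which bonds have to change? C9-C4 forms and C9-N5 breaks. In the drawing N5-C3 rises to a double bond and C4-C3 drops to a double bond. The four reacting atoms N5, C3, C4 and C9 make a ring of four at the saddle point, so the acetyl carbon has to sit between two atoms that have C3 between them.

What would one expect from the structures alone? The forecaster reasoned that a four-membered shift of an acyl group is geometrically costly, and that the amide stabilisation of the reactant would have to be given up before the new carbon-carbon bond could develop. The forecaster argued that the carbonyl pi system could interact with both termini, and that the nitrogen lone pair would feed the alkyne and ease the cost. For the geometry, the forecaster pictured the amide bond as considerably stretched, and it thought the new bond would still be long because the acyl carbon must reach the distant alkyne carbon. The forecaster concluded that the breaking bond would have changed by the greater share.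

Now the saddle point itself. The calculation gives lengths of 2.17 Å for C9-C4 and 2.06 Å for C9-N5 at the transition state. On the forming bond: the forecast of 2.05 Å for C9-C4 is 0.12 Å shorter than the calculated value and counts as a hit. On the breaking bond: the forecast of 1.85 Å for C9-N5 is 0.21 Å shorter than the calculated value.

How far has each bond come? A word on terms: by bond order is meant the Wiberg bond order in the IAO basis, by charge the IAO charge, at B3LYP-D3(BJ)/def2-SVP on the data set's geometries. The calculation gives a C9-C4 bond order of 0.27 at the transition state and a C9-N5 bond order of 0.32. As shares of the whole change: C9-C4 stands at 25% of its change in bond order, and C9-N5 stands at 74% of its change in bond order. On the two changing bonds: the blind forecast that C9-N5 would be further along than C9-C4 at the transition state holds: C9-N5 is further along than C9-C4 at the transition state. Between these two numbers, on average the two forming and breaking bonds stand at 49% of their change in bond order at the transition state, and the transition state is central.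

What about the two bonds of the three-atom backbone? The calculation finds an N5-C3 bond order of 1.35 at the transition state and a C4-C3 bond order of 2.16. And where does the charge sit on the acetyl carbon and its two partners? We find a charge of 0.47 e on C9, a charge of -0.36 e on N5 and a charge of -0.15 e on C4.

Only now do we ask how high the saddle point lies. For the convention: barriers are counted from the reactant as the data set optimised it on its own; unless something else is named they are given in electronic energy, in the gas phase, at B3LYP-D3/TZVP. The RGD1 data set reports no path followed from this saddle point at a DFT level; it assigned the saddle point to this reaction with a trained classifier; the energies, at B3LYP-D3/TZVP, are the set's own, and the bond orders and charges are ours, at B3LYP-D3(BJ)/def2-SVP on the set's geometries. The calculation gives a barrier of 61.3 kcal/mol in electronic energy at B3LYP-D3/TZVP in the gas phase (above the reactant as the data set optimised it on its own). On the height: the blind forecast of 35.0 kcal/mol for the barrier in electronic energy at B3LYP-D3/TZVP in the gas phase (above the reactant as the data set optimised it on its own) lies 26.3 kcal/mol under the calculated value. How do the two sides compare? The calculation gives a reaction energy in electronic energy at B3LYP-D3/TZVP in the gas phase (between the molecules of the two sides, each as the data set optimised it on its own) that comes to -8.7 kcal/mol. For the way back, from the acetyl ketenimine to the ynamide, it gives a reverse barrier in electronic energy at B3LYP-D3/TZVP in the gas phase (above the product as the data set optimised it on its own) that comes to 70.0 kcal/mol.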